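At the reactant end of the path, before any bond has started to change, there are two separate molecules. The reaction as drawn is `CC(C)/[CH:8]=[S+:7]/[O-:4].C/[CH:3]=[CH:6]/c1ccoc1>>CC(C)[C@H:8]1[S:7][O:4][C@@H:6](c2ccoc2)[C@@H:3]1C`. The step drawn here, read from left to right, is a 1,3-dipolar cycloaddition of a sulfine (a thiocarbonyl oxide) to an alkene.

Which molecule brings C8, S7 and O4? It is the sulfine, `CC(C)/[CH:8]=[S+:7]/[O-:4]`. C8 is double-bonded to S7, and S7 is bonded to O4. As drawn, S7 carries a formal positive charge and O4 a formal negative charge. C8 bears one hydrogen and an isopropyl group, and neither S7 nor O4 carries a further substituent.

Which molecule brings C3 and C6? It is the alkene, `C/[CH:3]=[CH:6]/c1ccoc1`. The two atoms are joined by a double bond, drawn trans. C3 bears one hydrogen and a methyl group. C6 bears one hydrogen and a furan ring, attached through a ring carbon that is not next to the ring oxygen. The furan ring therefore stands directly beside the double bond at the C6 end.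

Which new bonds join the two molecules? C8-C3 forms, linking the carbon of the sulfine to the alkene carbon that bears the methyl group. O4-C6 forms, linking the oxygen of the sulfine to the alkene carbon that bears the furan ring. Both belong to the same step.

What happens to the bonds already present? C8-S7 drops to a single bond, and C3-C6 drops to a single bond. S7-O4 is drawn single at both ends of the step. No bond breaks as drawn, and the product carries no formal charges.

What stands at the product end? The product is `CC(C)[C@H:8]1[S:7][O:4][C@@H:6](c2ccoc2)[C@@H:3]1C`, with a saturated ring of five atoms: C8, S7, O4, C6 and C3, in that order, with C3 closing back to C8. C8 keeps its isopropyl group and is bonded to sulfur. C3 keeps its methyl group, on the ring carbon neighbouring C8. C6 keeps the furan ring and is bonded to oxygen. All three ring carbons are drawn as stereocentres.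

What shape do the reacting atoms take between these two ends? At the saddle point they form a ring of five atoms, and the shape is exo. Endo and exo go by the alkene's methyl group here, and not by its aryl group.

Counted from the complex of the two partners, the energies are electronic, at B3LYP-D3(BJ)/def2-SVP in the gas phase; how far a bond has come is measured by the share made of its change in Wiberg bond order from end to end of the path. This step's barrier is 11.5 kcal/mol and its reaction energy -30.7 kcal/mol. The saddle point has C8-C3 at 2.09 Å (bond order 0.47) and O4-C6 at 2.62 Å (bond order 0.15). The 299 steps of its class, computed alike, have a median of 37% for how far the two forming bonds have come at the saddle point, and eight of ten lie between 33% and 39%; here it is 32% on the mean: this step lies at the lower edge of that span, within a point of its end. Cut in two at their median reaction energy, -30.6 kcal/mol, these steps part so: the more downhill half has its saddle points at a median of 36%, the other half at 38%: in this class the bonds have come less far at the saddle points of the more downhill steps; this step is of the more downhill half. Three classes, computed alike and ordered by their median reaction energies, each with that median and, behind it, the median of how far the bonds have come at its saddle points: an intramolecular Diels-Alder reaction, 166 steps: -36.3 kcal/mol, 35%; this step's class, 299 steps: -30.6 kcal/mol, 37%; a loss of carbon monoxide from a furan-2,3-dione to an alpha-oxoketene, 158 steps: +18.8 kcal/mol, 69%. On a next step of this step's class allow for 4 points to either side of the class's median: eight of ten or more of its steps lie within that; less far the more downhill that next step is. The def2-SVP basis is too small for the bonds of oxidised sulfur. With the geometries unchanged, a better level, ωB97M-V/def2-TZVP, gives this step a barrier of 19.3 kcal/mol and a reaction energy of -26.9 kcal/mol. At ωB97M-V/def2-TZVP the median reaction energy for this step's class would be about -27 kcal/mol in place of -30.6 kcal/mol.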